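Reading `C[C:6]1=[N:1]C[CH2:8][O:3]1>>C[C:6]([N:1]1C[CH2:8]1)=[O:3]`, N1-C8 has to be made and C8-O3 has to be broken. In this step a carbon-nitrogen bond forms, a carbon-oxygen bond breaks, a carbon-oxygen single bond becomes a double bond and a carbon-nitrogen double bond becomes a single bond; the steps of its class, steps that start from one molecule, taken from two public data sets and computed anew, all share this pattern of bonds between the same elements. For the class it counts which bonds change and which of them share an atom, nothing else in the molecule; no member has more than 9 non-hydrogen atoms.

The starting molecule is an oxazoline, a five-membered ring that runs from C6 through N1, an unlabelled methylene carbon, the methylene carbon C8 and O3, and back to C6. C6 is the ring carbon between nitrogen and oxygen: it carries a methyl group, is double-bonded to N1 and single-bonded to O3. N1 has only ring neighbours, and it is not bonded to C8 in the reactant, since the unlabelled methylene stands between them. C8 is bonded to that methylene and to O3. The molecule is neutral, with no formal charge on any atom, and the drawn step involves no second molecule. C8 is lost from O3 and the new bond N1-C8 forms, while C6-O3 rises to a double bond and C6-N1 drops to a single bond. At the saddle point the reacting atoms N1, C8, O3 and C6 form a ring of four atoms. The product is an aziridine: its new ring has three atoms, and N1 now bears an acetyl group, with O3 as the carbonyl oxygen on C6.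

Counted from the minimum at the reactant end of the path: electronic energies, gas phase, geometries from B3LYP-D3(BJ)/def2-SVP throughout. Between B3LYP-D3(BJ)/def2-SVP and ωB97M-V/def2-TZVP this step's barrier moves by +3.7 kcal/mol: from 61.0 kcal/mol to 64.7 kcal/mol. That move has a median of +1.5 kcal/mol in its class (50 steps computed alike) and runs from +0.1 kcal/mol to +4.7 kcal/mol in eight of ten: this step lies inside that span. A median move of +1.5 kcal/mol is less than the scatter around it: the allowance counts for more than the median; what carries over to a next step computed alike is the barrier at B3LYP-D3(BJ)/def2-SVP plus the class's median, with an allowance of 3.2 kcal/mol, as an estimate of the barrier at ωB97M-V/def2-TZVP: in the class itself that held for eight of ten or more of the steps. With nothing added this step's barrier at B3LYP-D3(BJ)/def2-SVP lies 3.7 kcal/mol from the one at ωB97M-V/def2-TZVP; the class's median brings it to 62.5 kcal/mol, which is 2.2 kcal/mol off: within the allowance. This step belongs to the 50 steps counted.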